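`O=[N+]([O-])c1ccc([C@@:3]2(C(F)(F)F)[CH2:9][C:4](=O)[O:7]2)cc1`

C9-C3, O7-C4, C9-C4 and C3-O7: those are the four bonds you have to watch as you read `O=[N+]([O-])c1ccc([C@@:3]2(C(F)(F)F)[CH2:9][C:4](=O)[O:7]2)cc1>>O=[C:4]=[CH2:9].O=[N+]([O-])c1ccc([C:3](C(F)(F)F)=[O:7])cc1`. As drawn, from left to right, this step is a [2+2] cycloreversion of a beta-lactone to a ketene and a carbonyl compound.

What do you have on the left? One molecule, a lactone with a four-membered ring. Walk round that ring and you meet C3, C9, C4 and O7, and O7 is bonded back to C3. What sits on each of these atoms? C3 is a stereocentre: besides C9 and O7 it carries the trifluoromethyl group and a phenyl ring, and that phenyl ring has a nitro group in the para position. C9 is a methylene group with two hydrogens. C4 is the carbonyl carbon of the lactone, with its own oxygen outside the ring, and it has single bonds to C9 and O7.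

Which bonds have to go? C9-C3 breaks, and O7-C4 breaks. These two ring bonds share no atom. And the other two ring bonds? C9-C4 rises to a double bond, and C3-O7 rises to a double bond. Is any bond made between atoms that were unbonded on the left? No: the two bonds that gain order are both ring bonds of the lactone. The phenyl ring, the nitro group and the trifluoromethyl group stand outside all four changes.

What do you have on the right? Two molecules. C4 now bears two double bonds, one to C9 and one to its carbonyl oxygen, and that is the ketene, with C9 as its methylene end. C3 is now a carbonyl carbon, double-bonded to O7, and it bears the trifluoromethyl group and the nitrophenyl ring.

B3LYP-D3(BJ)/def2-SVP, gas phase, for energies, geometries and harmonic frequencies alike; in this class one molecule passes through the saddle point, and both barriers count from the reactant at its lowest located minimum. The energy that vibrations keep at absolute zero, the zero-point energy, differs between starting point and saddle point: that difference is added. In electronic energy 53.1 kcal/mol, with zero-point energy 50.2 kcal/mol: this reaction's correction comes to -2.9 kcal/mol. 166 reactions of the class are counted: their median correction is -3.0 kcal/mol, and four of five run from -3.5 kcal/mol to -2.6 kcal/mol. What to try on a further reaction of the class: take off 3.0 kcal/mol, allow a margin of 0.5 kcal/mol; at least four cases in five stayed inside that. For this reaction the median correction gives 50.1 kcal/mol, the computed barrier 50.2 kcal/mol: a gap of 0.1 kcal/mol, inside the margin.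

How often such an estimate holds was counted on some computed cases of the class; for further cases it may hold less often.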